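In the reaction `N#C[C:8]([CH:2]=[CH2:5])=[CH2:7].C[C:6](c1ccccc1)=[S:4]>>C[C@@:6]1(c2ccccc2)[CH2:5][CH:2]=[C:8](C#N)[CH2:7][S:4]1`, the cyano group sits on C8, an inner carbon of the diene, next to the methylene end C7. The other methylene end, C5, stands on C2, which carries only hydrogen. On the partner, C6 bears a methyl group and a phenyl ring and is double-bonded to S4, and the sulfur atom carries no substituent. The step drawn here, read from left to right, is a hetero-Diels-Alder reaction of a diene with a thiocarbonyl compound.

Two bonds form: C5-C6 is one new bond and C7-S4 the other. C2-C8 rises to a double bond, while C5-C2, C8-C7 and C6-S4 each drop to a single bond. The drawn product is a six-membered ring with one sulfur atom. In it, the methyl group and the phenyl ring remain on C6, and the cyano group remains on C8, at the new double bond.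

The saddle point and the minima on both sides were optimised at B3LYP-D3(BJ)/def2-SVP, and B3LYP/6-31G(d) and M06-2X/6-311+G(d,p) enter as single points on those geometries. At the saddle point the reacting atoms form a ring of six atoms, and the shape is exo, with phenyl as the reference group. How high is the barrier at the level of the geometry? What do the two single-point levels give for this saddle point? And what reaction energy does each level give? The level is B3LYP-D3(BJ)/def2-SVP in the gas phase, the energies are given in electronic energy and a barrier is counted from the separated molecules, unless something else is named.

The calculation on the optimised saddle point gives a barrier of 5.1 kcal/mol in electronic energy above the separated molecules at B3LYP-D3(BJ)/def2-SVP in the gas phase. The first single point on that structure yields a barrier of 16.7 kcal/mol in electronic energy above the separated molecules at B3LYP/6-31G(d)//B3LYP-D3(BJ)/def2-SVP in the gas phase. The second single point yields a barrier of 10.9 kcal/mol in electronic energy above the separated molecules at M06-2X/6-311+G(d,p)//B3LYP-D3(BJ)/def2-SVP in the gas phase.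

Now the two ends of the path. The step as optimised has a reaction energy of -36.6 kcal/mol in electronic energy between the separate, relaxed molecules of the two sides at B3LYP-D3(BJ)/def2-SVP in the gas phase. The first single-point level assigns it a reaction energy of -24.5 kcal/mol in electronic energy between the separate, relaxed molecules of the two sides at B3LYP/6-31G(d)//B3LYP-D3(BJ)/def2-SVP in the gas phase. The second single-point level assigns it a reaction energy of -39.3 kcal/mol in electronic energy between the separate, relaxed molecules of the two sides at M06-2X/6-311+G(d,p)//B3LYP-D3(BJ)/def2-SVP in the gas phase.

Return now to the saddle point, with the level of the geometry as the reference. For the first single-point level, going from B3LYP-D3(BJ)/def2-SVP to B3LYP/6-31G(d)//B3LYP-D3(BJ)/def2-SVP, in electronic energy in the gas phase, raises the barrier, counted from the separated molecules, by 11.6 kcal/mol. For the second single-point level, going from B3LYP-D3(BJ)/def2-SVP to M06-2X/6-311+G(d,p)//B3LYP-D3(BJ)/def2-SVP, in electronic energy in the gas phase, raises the barrier, counted from the separated molecules, by 5.8 kcal/mol.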